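Look at the two molecules as drawn before you think about any energy. The first is `[CH2:6]=[N+:1]=[N-:9]`: a methylene end, C6, joined to the central nitrogen N1, which carries the formal positive charge, and then the terminal nitrogen N9 with the formal negative charge. The second is `C[C:3](C=O)=[CH2:5]`. What sits on its reacting carbons? C3 bears a methyl group and an aldehyde group, while C5 is a plain methylene end with only hydrogens on it.

Now read the product, `C[C@@:3]1(C=O)[CH2:6][N:1]=[N:9][CH2:5]1`. Which bonds are new? C6-C3 forms, and N9-C5 forms, two new bonds that tie the ends of the first molecule to the two alkene carbons. C3-C5 drops to a single bond, and C6-N1 drops to a single bond too. C3 ends up with four carbon neighbours. At the saddle point the reacting atoms form a ring of five atoms, C6, N1, N9, C5 and C3, and the aldehyde carbonyl group is s-trans to the reacting C3-C5 double bond.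

The saddle point and the minima on both sides were optimised at B3LYP-D3(BJ)/def2-SVP; every other level enters as a single point on those geometries. You need one convention before any energy: unless something else is named, an energy here is an electronic energy at B3LYP-D3(BJ)/def2-SVP in the gas phase, and a barrier is counted from the separated molecules.

How high is the climb, and how far does the number depend on the level you name with it? Taking the levels one after another, with the saddle point and the minima on both sides kept as optimised at B3LYP-D3(BJ)/def2-SVP, the barrier in electronic energy above the separated molecules in the gas phase comes to 11.8 kcal/mol at B3LYP-D3(BJ)/def2-SVP, 16.4 kcal/mol at B3LYP/6-31G(d) and 10.5 kcal/mol at PBE0-D3(BJ)/def2-SVP.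

And the reaction energies? For the geometry's own level you get a reaction energy of -28.8 kcal/mol in electronic energy between the separate, relaxed molecules of the two sides at B3LYP-D3(BJ)/def2-SVP in the gas phase. Next to it stands a reaction energy of -27.2 kcal/mol in electronic energy between the separate, relaxed molecules of the two sides at B3LYP/6-31G(d)//B3LYP-D3(BJ)/def2-SVP in the gas phase. The third level yields a reaction energy of -37.3 kcal/mol in electronic energy between the separate, relaxed molecules of the two sides at PBE0-D3(BJ)/def2-SVP//B3LYP-D3(BJ)/def2-SVP in the gas phase.

What remains is each barrier's shift against the geometry's own level, in the same order. In electronic energy in the gas phase, the change from B3LYP-D3(BJ)/def2-SVP to B3LYP/6-31G(d)//B3LYP-D3(BJ)/def2-SVP raises the barrier, counted from the separated molecules, by 4.6 kcal/mol. In electronic energy in the gas phase, the change from B3LYP-D3(BJ)/def2-SVP to PBE0-D3(BJ)/def2-SVP//B3LYP-D3(BJ)/def2-SVP lowers the barrier, counted from the separated molecules, by 1.3 kcal/mol.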